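`CS[C:8]1=[C:10](C)[C@:5]2(F)[C:3](=O)[O:9][C@H:2]1[CH:6]=[CH:7]2>>O=[C:3]=[O:9].CS[c:8]1[cH:2][cH:6][cH:7][c:5](F)[c:10]1C`

`CO[C:8]1=[C:10](C)[C@@:5]2(F)[C:3](=O)[O:9][C@@H:2]1[CH:6]=[CH:7]2>>O=[C:3]=[O:9].CO[c:8]1[cH:2][cH:6][cH:7][c:5](F)[c:10]1C`

The two reactions drawn here belong to one class: read from left to right, each is a retro-Diels-Alder loss of carbon dioxide from the bicyclic adduct of a 2-pyrone and an alkyne.

Single change: the group on C8 is methylthio in the methylthio member, attached through sulfur, and methoxy in the methoxy member, attached through oxygen. Everything else in the drawing is the same for both, except that the bicyclic frames are drawn as mirror images; the hand is arbitrary, as either enantiomer of a member reacts with the same barrier, so one account covers the pair. Each reactant is a bridged bicycle with bridgeheads C5 and C2. Three two-atom bridges run between them: C3 and O9, a lactone link with its carbonyl at C3; C7 and C6, double-bonded to each other; C10 and C8, also double-bonded to each other. C5 carries fluorine, C10 a methyl group, C2 a hydrogen. As drawn, C5-C3 breaks and C2-O9 breaks, and no bond forms between atoms that were apart. Neither breaking bond touches C8. It sits directly next to C2, one end of the C2-O9 bond, and two bonds from C5 by way of C10. Products: C3 and O9 leave with the carbonyl oxygen as carbon dioxide. What stays is a benzene ring of C2, C6, C7, C5, C10 and C8, with fluorine on C5, methyl on C10, the varied group on C8 and hydrogens on C2, C6 and C7.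

Either member's barrier starts from the reactant at its lowest located minimum; electronic energy and the level B3LYP-D3(BJ)/def2-SVP apply to every barrier here; gaps of 1.0 kcal/mol or less are left uncalled; each structure is the one optimised in the gas phase, with the solvent model added by a single-point calculation.

In the gas phase the calculation gives 14.7 kcal/mol for the methylthio member and 13.7 kcal/mol for the methoxy member; at 1.0 kcal/mol apart the two are too close to call.

In a conductor-like polarizable continuum model of toluene, the methylthio member has a barrier of 13.9 kcal/mol and the methoxy member one of 12.7 kcal/mol: the methoxy member has the lower barrier, by 1.2 kcal/mol.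

The barriers move by -0.8 kcal/mol for the methylthio member and by -1.0 kcal/mol for the methoxy member between the gas phase and the conductor-like model of toluene; the gap, the methoxy member's barrier less the methylthio member's, goes from -1.0 kcal/mol to -1.2 kcal/mol: a move of 0.2 kcal/mol.

Across 329 counted pairs of 247 reactions in this class, barriers move by 0.5 kcal/mol in the median, gaps by 0.2 kcal/mol, each taken without its sign; in eight of ten pairs the gap moves by 0.4 kcal/mol at most; of the 129 pairs whose gap is called in the gas phase, the order in the conductor-like model of toluene is the same in 115, the reverse in none and too close to call in 14; this pair is one of those counted.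

As for a further pair of this class, what the gap is in the gas phase serves as the estimate in the conductor-like model of toluene, and eight of ten stay within 0.4 kcal/mol of that; the barriers themselves move at least twice as far: 0.5 kcal/mol in the median against 0.2 kcal/mol; none of these numbers says how accurate the continuum model is.

This pair's gap moves by 0.2 kcal/mol, within the allowance of 0.4 kcal/mol; the order of the two is too close to call in the gas phase and called in the conductor-like model of toluene, with the methoxy member the lower.

How often such an estimate holds was counted on some computed cases of the class; for further cases it may hold less often.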